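`Br[C:3]([CH:4]=[CH2:8])=[CH2:5].COC(=O)[C:7](Br)=[CH2:6]`

Student: How high is the barrier of this cycloaddition, and how does the number differ from one level of theory to another?

Begin with the ring of atoms in which the bonds change. At the saddle point the reacting atoms C3, C4, C8, C7, C6 and C5 form a ring of six atoms, in the exo arrangement and with the diene s-cis. The diene is `Br[C:3]([CH:4]=[CH2:8])=[CH2:5]`, with a bromine on C3. Its partner is `COC(=O)[C:7](Br)=[CH2:6]`, where C7 bears both a bromine and the ester group. Two bonds form: C8-C7 is a new bond, and C5-C6 is a new bond. C8-C4 drops to a single bond, C3-C5 drops to a single bond, C7-C6 drops to a single bond, and C4-C3 rises to a double bond. The product is `COC(=O)[C@@:7]1(Br)[CH2:8][CH:4]=[C:3](Br)[CH2:5][CH2:6]1`.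

The saddle point and the minima on both sides were optimised at B3LYP-D3(BJ)/def2-SVP; every other level is a single point on those structures. What does each level make of the climb? What does each make of the energy released? By how much does each barrier differ from that of the geometry's own level?

A convention comes before any energy: unless something else is named, an energy here is an electronic energy at B3LYP-D3(BJ)/def2-SVP in the gas phase, and a barrier is counted from the separated molecules. For the climb to the saddle point the calculation finds a barrier of 9.7 kcal/mol in electronic energy above the separated molecules at B3LYP-D3(BJ)/def2-SVP in the gas phase. Keeping the name but taking the other basis set, we get a barrier of 13.3 kcal/mol in electronic energy above the separated molecules at B3LYP-D3(BJ)/def2-TZVP//B3LYP-D3(BJ)/def2-SVP in the gas phase. Next in the row stands a barrier of 13.0 kcal/mol in electronic energy above the separated molecules at M06-2X/6-31G(d)//B3LYP-D3(BJ)/def2-SVP in the gas phase. Then comes a barrier of 10.6 kcal/mol in electronic energy above the separated molecules at PBE0-D3(BJ)/def2-TZVP//B3LYP-D3(BJ)/def2-SVP in the gas phase. The fifth entry is a barrier of 17.0 kcal/mol in electronic energy above the separated molecules at ωB97M-V/def2-TZVP//B3LYP-D3(BJ)/def2-SVP in the gas phase.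

Now the reaction energies. The geometry's own level yields a -50.9 kcal/mol reaction energy in electronic energy between the separate, relaxed molecules of the two sides at B3LYP-D3(BJ)/def2-SVP in the gas phase. The single points, in the same order, begin with a -43.2 kcal/mol reaction energy in electronic energy between the separate, relaxed molecules of the two sides at B3LYP-D3(BJ)/def2-TZVP//B3LYP-D3(BJ)/def2-SVP in the gas phase. After it stands a -55.5 kcal/mol reaction energy in electronic energy between the separate, relaxed molecules of the two sides at M06-2X/6-31G(d)//B3LYP-D3(BJ)/def2-SVP in the gas phase. The computed values continue with a -54.0 kcal/mol reaction energy in electronic energy between the separate, relaxed molecules of the two sides at PBE0-D3(BJ)/def2-TZVP//B3LYP-D3(BJ)/def2-SVP in the gas phase. The row closes with a -51.1 kcal/mol reaction energy in electronic energy between the separate, relaxed molecules of the two sides at ωB97M-V/def2-TZVP//B3LYP-D3(BJ)/def2-SVP in the gas phase.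

Now the shifts of the barrier, level by level. Set against B3LYP-D3(BJ)/def2-SVP, B3LYP-D3(BJ)/def2-TZVP//B3LYP-D3(BJ)/def2-SVP raises the barrier, counted from the separated molecules, by 3.7 kcal/mol, both in electronic energy in the gas phase. Set against B3LYP-D3(BJ)/def2-SVP, M06-2X/6-31G(d)//B3LYP-D3(BJ)/def2-SVP raises the barrier, counted from the separated molecules, by 3.3 kcal/mol, both in electronic energy in the gas phase. Set against B3LYP-D3(BJ)/def2-SVP, PBE0-D3(BJ)/def2-TZVP//B3LYP-D3(BJ)/def2-SVP moves the barrier, counted from the separated molecules, by 0.9 kcal/mol, which counts as about the same, both in electronic energy in the gas phase. Set against B3LYP-D3(BJ)/def2-SVP, ωB97M-V/def2-TZVP//B3LYP-D3(BJ)/def2-SVP raises the barrier, counted from the separated molecules, by 7.3 kcal/mol, both in electronic energy in the gas phase.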